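How far does the barrier of this step differ from one level of theory to another, on the same structures?

Begin with the bonds as drawn, `CC/[N:1]=[C:6](\C)[O:3][C:7](=O)c1cccc(C#N)c1>>CC[N:1]([C:6](C)=[O:3])[C:7](=O)c1cccc(C#N)c1`: N1-C7 forms and O3-C7 breaks. C7 is the carbon of the carbonyl group on the benzene ring that carries the cyano group. It is bonded to O3 on the left of the arrow and to N1, the nitrogen with the ethyl group, on the right. Meanwhile C6-O3 rises to a double bond and C6-N1 drops to a single bond, and C6 keeps its methyl group. The product has both carbonyl groups on the one nitrogen.

The step drawn here, read from left to right, is a Mumm rearrangement.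

The saddle point between these two structures and the minima on both sides were optimised at B3LYP-D3(BJ)/def2-SVP. Every other level is a single point on those structures. Two questions are open. What does going to each single point do to the barrier? And what is the barrier at each level?

For the energies, here the level is B3LYP-D3(BJ)/def2-SVP in the gas phase, energies are told in electronic energy and a barrier is measured from the reactant at its lowest located minimum, save where something else is named.

Take the shifts one functional after another, and within a functional one basis set after another. To begin with, the calculation finds that from B3LYP-D3(BJ)/def2-SVP to B3LYP/6-31G(d)//B3LYP-D3(BJ)/def2-SVP the barrier, counted from the reactant at its lowest located minimum, rises by 1.7 kcal/mol; both barriers are in electronic energy in the gas phase. Keep that functional and take the other basis set, and from B3LYP-D3(BJ)/def2-SVP to B3LYP/def2-SVP//B3LYP-D3(BJ)/def2-SVP the barrier, counted from the reactant at its lowest located minimum, rises by 1.5 kcal/mol; both barriers are in electronic energy in the gas phase. Now change the functional: from B3LYP-D3(BJ)/def2-SVP to PBE0-D3(BJ)/def2-SVP//B3LYP-D3(BJ)/def2-SVP the barrier, counted from the reactant at its lowest located minimum, falls by 1.5 kcal/mol; both barriers are in electronic energy in the gas phase. With that functional on the other basis set, from B3LYP-D3(BJ)/def2-SVP to PBE0-D3(BJ)/def2-TZVP//B3LYP-D3(BJ)/def2-SVP the barrier, counted from the reactant at its lowest located minimum, falls by 1.6 kcal/mol; both barriers are in electronic energy in the gas phase. The remaining single point brings another functional, and here from B3LYP-D3(BJ)/def2-SVP to ωB97X-D/def2-TZVP//B3LYP-D3(BJ)/def2-SVP the barrier, counted from the reactant at its lowest located minimum, moves by 0.5 kcal/mol: the two values count as about the same; both barriers are in electronic energy in the gas phase.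

Now for the barriers themselves, level by level. In the calculation, one set of structures, the saddle point and the minima on both sides as optimised at B3LYP-D3(BJ)/def2-SVP, gives a barrier in electronic energy above the reactant at its lowest located minimum in the gas phase of 20.0 kcal/mol at B3LYP-D3(BJ)/def2-SVP, 21.7 kcal/mol at B3LYP/6-31G(d), 21.5 kcal/mol at B3LYP/def2-SVP, 18.5 kcal/mol at PBE0-D3(BJ)/def2-SVP, 18.4 kcal/mol at PBE0-D3(BJ)/def2-TZVP and 20.5 kcal/mol at ωB97X-D/def2-TZVP.

What about the product, with N1-C7 in place? The step comes out with a -14.9 kcal/mol reaction energy in electronic energy between the reactant and the product, each at its lowest located minimum at B3LYP-D3(BJ)/def2-SVP in the gas phase. The single points, taken in the same sequence, begin with a -9.9 kcal/mol reaction energy in electronic energy between the reactant and the product, each at its lowest located minimum at B3LYP/6-31G(d)//B3LYP-D3(BJ)/def2-SVP in the gas phase and a -11.4 kcal/mol reaction energy in electronic energy between the reactant and the product, each at its lowest located minimum at B3LYP/def2-SVP//B3LYP-D3(BJ)/def2-SVP in the gas phase. The next pair in the calculation is a -15.5 kcal/mol reaction energy in electronic energy between the reactant and the product, each at its lowest located minimum at PBE0-D3(BJ)/def2-SVP//B3LYP-D3(BJ)/def2-SVP in the gas phase and a -13.7 kcal/mol reaction energy in electronic energy between the reactant and the product, each at its lowest located minimum at PBE0-D3(BJ)/def2-TZVP//B3LYP-D3(BJ)/def2-SVP in the gas phase. The set closes with a -14.2 kcal/mol reaction energy in electronic energy between the reactant and the product, each at its lowest located minimum at ωB97X-D/def2-TZVP//B3LYP-D3(BJ)/def2-SVP in the gas phase.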